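As drawn, `CC(C)[N:5]=[C:3]=O.C[CH:6]=O>>CC(C)[NH:5][C:3](=O)[C:6](C)=O` places an isopropyl group on N5 and a methyl group on C6, while C3 stands between N5 and an oxygen atom, and C6 carries an oxygen atom and H6. In this step, as in every member of its class, a carbon-carbon bond forms, a hydrogen-nitrogen bond forms, a carbon-hydrogen bond breaks and a carbon-nitrogen double bond becomes a single bond; the members are steps that start from two molecules, all from a public data set and recomputed here. Of a structure only the changing bonds, and which of them have an atom in common, decide on membership; 10 non-hydrogen atoms is the largest member's size. One molecule, `CC(C)[N:5]=[C:3]=O`, is isopropyl isocyanate: its central carbon C3 has one double bond to N5 and another to oxygen, and N5 bears no hydrogen. The other molecule, `C[CH:6]=O`, is acetaldehyde, with H6 as its aldehyde hydrogen and C6 as its carbonyl carbon. The two molecules become joined at the isocyanate carbon and the aldehyde carbon, where C3-C6 forms. C6-H6 breaks and N5-H6 forms, which carries H6 from the carbon of one molecule to the nitrogen of the other. N5-C3 drops to a single bond. At the saddle point, C3, C6, H6 and N5 form a ring of four atoms. The product, `C[C:6](=O)[C:3](=O)[NH:5]C(C)C`, is an amide whose nitrogen N5 now bears the former H6, and whose carbonyl carbon C3 now bears the ketone carbon C6 through the new bond. Geometries from B3LYP-D3(BJ)/def2-SVP; on them electronic energies in the gas phase, barriers from the separated molecules. The barrier of this step: 68.9 kcal/mol at M06-2X/def2-TZVP; 67.7 kcal/mol at ωB97M-V/def2-TZVP; the move, -1.2 kcal/mol. Over 76 steps of the class, computed alike, that change has a median of -0.9 kcal/mol; its middle eight tenths run from -1.6 kcal/mol to +0.5 kcal/mol: this step lies inside that span. The class moves by -0.9 kcal/mol in the median, by less than its allowance; on a single step the median may help or not; for a next step of this class computed alike, add the class's median to its barrier at M06-2X/def2-TZVP and allow 1.4 kcal/mol either way for the barrier at ωB97M-V/def2-TZVP: it held in eight of ten or more of these steps. This step itself: 68.9 kcal/mol at M06-2X/def2-TZVP against 67.7 kcal/mol at ωB97M-V/def2-TZVP, 1.2 kcal/mol apart; with the median added 68.0 kcal/mol, 0.3 kcal/mol apart: within the allowance. This step is itself among the 76 steps counted.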